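Question: for the transfer of two hydrogen atoms from `[BH3-:3][NH3+:7]` to the imine `C/[N:2]=[CH:1]/C(OC)OC`, describe how the changing bonds and the energy develop along the computed path.

Answer. Four bonds to hydrogen have to be dealt with. H7-N2 forms and H3-C1 forms. H7-N7 breaks and B3-H3 breaks. With labels, the reaction is `[BH3-:3][NH3+:7].COC(OC)/[CH:1]=[N:2]/C>>[BH2:3][NH2:7].COC(OC)[CH2:1][NH:2]C`. In the reactant `[BH3-:3][NH3+:7]` the atom H7 is bonded to N7, which carries a formal positive charge, and H3 is bonded to B3, which carries a formal negative charge. In the imine `COC(OC)/[CH:1]=[N:2]/C` the atoms C1 and N2 are joined by a double bond; C1 also bears the carbon atom with the two methoxy groups, and N2 bears a methyl group. In the products, C1-N2 drops to a single bond in the amine `C[NH:2][CH2:1]C(OC)OC`, where C1 holds the former H3 and N2 holds the former H7. What remains of the other partner is `[BH2:3][NH2:7]`, with B3 and N7 drawn uncharged.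

The drawn structures leave three things open. How high is the barrier? Where on the path does the transition state lie? Do the two new bonds to hydrogen change together or one after the other?

Two conventions come ahead of the numbers. On the energies, barriers are counted from the complex of the two partners; unless something else is named they are given in electronic energy, in the gas phase, at B3LYP-D3(BJ)/def2-SVP. On the bonds, the bond orders are of Wiberg's kind, in the IAO basis.

Now the path, from the reactant end to the product end. The top of the profile is the place to locate, and in the calculation the transition state comes at 44% of the stretch of the path in which the bonds change. The height of that top is the next question. The computed profile has a barrier of 19.4 kcal/mol in electronic energy above the complex of the two partners at B3LYP-D3(BJ)/def2-SVP in the gas phase. A single-point energy on the same geometries yields a barrier of 23.6 kcal/mol in electronic energy above the complex of the two partners at ωB97M-V/def2-TZVP//B3LYP-D3(BJ)/def2-SVP in the gas phase.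

Beyond the top, the thing to look at is each of the two moving hydrogen atoms between its old and its new neighbour. H7 stands between N7 and N2, and H3 stands between B3 and C1. For each hydrogen atom there are two distances and two bond orders to read side by side. According to the optimised path, 50% into the stretch of the path in which the bonds change, the electronic energy at B3LYP-D3(BJ)/def2-SVP in the gas phase stands at 17.6 kcal/mol above the complex of the two partners; H7-N2 is 1.22 Å long (bond order 0.54), H3-C1 is 1.45 Å long (0.44), H7-N7 is 1.36 Å long (0.37), B3-H3 is 1.42 Å long (0.48).

The question of sequence can be put at this place. It concerns the two bonds by which the imine takes up its hydrogen atoms, one at nitrogen and one at carbon. As the bond orders are followed from point to point, along the path H7-N2 and H3-C1 change together.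

What remains is the product end. There the amine and its partner are to be inspected. How long are the two new bonds of the amine, and what is left of the old contacts to N7 and B3? The energy at this place is again counted from the complex of the two partners. Close to the end of the stretch, 99% into the stretch of the path in which the bonds change, the electronic energy at B3LYP-D3(BJ)/def2-SVP in the gas phase stands at 12.6 kcal/mol below the complex of the two partners; H7-N2 is 1.02 Å long (bond order 0.87), H3-C1 is 1.12 Å long (0.86), H7-N7 is 2.00 Å long (0.04), B3-H3 is 1.91 Å long (0.07).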